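A: Start at the drawing: `[Rh+2:1]<-1<-2<-3<-4(<-[c-]5([c]1(C)[c]4(C)[c]2(C)[c]35C)C)(<-[n:6]1c(cccc1OC)-c1nc(s[cH:3]1)Nc1ccc(Cl)cn1)[O:4]C(C)=[O:5]>>[Rh+2:1]<-1<-2<-3<-4<-5(<-[c]6([c]2(C)[c]3(C)[c-]5([c]46C)C)C)([c:3]2sc(nc2-c2[n:6]1c(OC)ccc2)Nc1ccc(cn1)Cl)<-[O:4]=C(C)[OH:5]`.

B: From the far end, a chlorinated pyridine ring joins through an amino link to a thiazole ring, where C3 carries H3 beside the sulfur. That thiazole joins a second pyridine ring with a methoxy group, and the N6 of that ring sits on Rh1.

A: The neural network potential OrbMol v2 produced both geometries and energies. What else does the metal hold?

B: At the start Rh1 bears pentamethylcyclopentadienyl and acetate. An arrow in the drawing marks a ligand atom that lends electrons to the metal, and arrows from neighbouring carbons stand together for one side-on hold. At the start C3 is within reach of Rh1, a contact that is not drawn.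

A: What happens in the step?

B: What happens here is a carbon-hydrogen cleavage at rhodium in which a bound carboxylate takes the hydrogen. As drawn, Rh1-C3 and H3-O5 form, and C3-H3 breaks. This is a single step of the cycle, from a complex treated as already formed. The whole is a singly charged cation, computed without a counterion.

A: The blind forecast saw the drawing, the type of step and a note on the start, and no number. The forecaster took the methyl-bearing ring for a strong donor that held rhodium firmly, and N6 for the anchor of the substrate, with the methoxy group adding some crowding beside the metal. With the acetate held through O4 alone and O5 free to reach H3, it judged little reorganisation left to pay and thought the barrier modest. It reasoned that C3, next to sulfur on a thiazole that it took for electron-poor (probably wrongly, as the amino donor makes this ring electron-rich), carried an acidic H3 and promised a strong bond to the metal, both in favour of a concerted transfer, while the new metallacycle added a little strain. It weighed the gained rhodium-aryl bond and the acetic acid kept through its carbonyl oxygen against the lost carboxylate-metal bond and the broken carbon-hydrogen bond, and it settled on a slight release of energy. At the transition state it pictured the metal-carbon bond nearly formed and H3 about midway, a little nearer carbon for its acidity.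

B: OrbMol v2 was fitted to ωB97M-V/def2-TZVPD; a small network trained at this level on like steps corrected the electronic energies. The electronic energies include no zero-point energy, while a hydrogen moves in this step. The barrier is counted from the form with one free carboxylate arm, not from the chelate. The scale is gas-phase electronic energy, from the first minimum. The calculation gives a barrier that comes to 7.6 kcal/mol. The barrier belongs to a single starting conformer. For the barrier the guess was 10.0 kcal/mol, 2.4 kcal/mol too high.

A: And the energy of the whole step?

B: Counted from the start, the final form is 4.7 kcal/mol lower. That leaves 12.3 kcal/mol for the reverse step. For end minus start the forecast stood at -3.0 kcal/mol, 1.7 kcal/mol too high.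

A: What do the atoms around the metal do?

B: In the first minimum Rh1-N6 is 2.14 Å, at the saddle point 2.13 Å, in the second minimum 2.14 Å. Rh1-O4 goes from 2.06 Å through 2.10 Å in the transition structure to 2.19 Å. At the transition state the angle N6-Rh1-C3 is 77°, in the second minimum 77°. The angle O4-Rh1-C3 measures 95° at the saddle point.

A: And the atoms in transfer?

B: H3-O5 passes from 1.31 Å in the transition state to 0.99 Å in the second minimum. The angle C3-H3-O5 is 177° at the saddle. At the saddle point Rh1-C3 is 2.21 Å; it is 2.40 Å in the first minimum and 2.04 Å in the second minimum. The forecast of 2.19 Å for Rh1-C3 in the transition state came out 0.02 Å too short. C3-H3 is 1.08 Å in the first minimum and 1.30 Å in the transition state. The guess for C3-H3 at the saddle, 1.33 Å, turned out 0.03 Å too long.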